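Start with the drawing. The nitrile oxide `[O-:2][N+:1]#[C:5]Br` is common to both reactions, with bromine on C5, and N1 between C5 and O2. The alkene partners differ in one group. In `CC(=O)O[CH:6]=[C:4](C)C`, C6 carries an acetoxy group, bonded through its oxygen, and C4 carries two methyl groups. In `COC(=O)[CH:6]=[C:4](C)C`, C6 carries a methoxycarbonyl group, bonded through its carbonyl carbon, and C4 again carries two methyl groups. So the change sits directly on an atom that gains a bond, the new C5-C6 bond. The other new bond is O2-C4, and the two close a five-membered ring with bromine still on C5. The acetoxy member in full: `Br[C:5]#[N+:1][O-:2].CC(=O)O[CH:6]=[C:4](C)C>>CC(=O)O[C@H:6]1[C:5](Br)=[N:1][O:2][C:4]1(C)C`. The methoxycarbonyl member in full: `Br[C:5]#[N+:1][O-:2].COC(=O)[CH:6]=[C:4](C)C>>COC(=O)[C@@H:6]1[C:5](Br)=[N:1][O:2][C:4]1(C)C`.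

From the structures alone the forecaster reasoned that bromine would make C5 the electrophilic end and O2 the nucleophilic end. The forecaster judged the methoxycarbonyl case electronically matched. It reasoned that C6 could donate toward an electrophile and that the carbonyl would deplete C4 for the oxygen to attack. The forecaster judged the acetoxy case mismatched, since the oxygen lone pair would enrich C4 and its conjugation to its own carbonyl would mute the donation. The forecaster thought the two methyl groups would push density toward C6 and help the ester member. Lost conjugation between alkene and carbonyl should cost the ester member something. The forecaster concluded that the methoxycarbonyl member would have the lower barrier and guessed a size for the gap.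

Unless something else is named, an energy here is an electronic energy at ωB97M-V/def2-TZVP on geometries from B3LYP-D3(BJ)/def2-SVP in the gas phase and a barrier is counted from the separated molecules. The blind forecast that the methoxycarbonyl member would have the lower barrier holds: the barrier in electronic energy above the separated molecules at ωB97M-V/def2-TZVP//B3LYP-D3(BJ)/def2-SVP in the gas phase for the methoxycarbonyl member, 9.4 kcal/mol, is lower than that for the acetoxy member, 11.9 kcal/mol. Now the gap. The blind forecast of 2.0 kcal/mol for the gap by which the methoxycarbonyl member would lie below the other, both barriers taken in electronic energy above the separated molecules at ωB97M-V/def2-TZVP//B3LYP-D3(BJ)/def2-SVP in the gas phase, came out 0.5 kcal/mol too small, which counts as a hit. In the calculation, the barrier in electronic energy above the separated molecules at ωB97M-V/def2-TZVP//B3LYP-D3(BJ)/def2-SVP in the gas phase of the acetoxy member lies 2.5 kcal/mol above that of the methoxycarbonyl member.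

On to the saddle points. By bond order is meant the Wiberg bond order in the IAO basis, by charge the IAO charge, at B3LYP-D3(BJ)/def2-SVP. On position along the path, the transition state is early in both members. The group stands on C6. The next bond to ask about is C5-C6. The two members are about the same in the C5-C6 distance, the charge on C5 and the charge on O2, all at the transition state. Then O2-C4, the bond to the carbon with the two methyl groups. O2-C4 at the transition state of the acetoxy member, 2.41 Å, is longer than that bond at the transition state of the methoxycarbonyl member, 2.33 Å. Then the end of the step, the closed ring in both members: the reaction energy in electronic energy between the separate, relaxed molecules of the two sides at ωB97M-V/def2-TZVP//B3LYP-D3(BJ)/def2-SVP in the gas phase for the acetoxy member, -59.7 kcal/mol, is lower than that for the methoxycarbonyl member, -56.5 kcal/mol.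

Back at the transition state, two atoms of the drawn double bond remain to look at: C6, which bears the group, and C4. The charge on C6 at the transition state of the methoxycarbonyl member, -0.23 e, is more negative than that at the transition state of the acetoxy member, 0.01 e. The charge on C4 at the transition state of the methoxycarbonyl member, 0.12 e, is more positive than that at the transition state of the acetoxy member, 0.06 e.

Does the charge on C4 go along with the barrier in this pair?

In this pair the lower barrier in electronic energy above the separated molecules at ωB97M-V/def2-TZVP//B3LYP-D3(BJ)/def2-SVP in the gas phase goes with the more positive charge on C4 at the transition state.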